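Here is your step: `c1ccc(-c2ccc[c:1]([N:5]=[N+:6]=[N-:9])[n:3]2)cc1>>c1ccc(-c2ccc[c:1]3[n:5][n:6][n:9][n:3]23)cc1`. The forecaster thought first of the lone pair on the ring nitrogen N3 and expected it to reach the terminal azide nitrogen N9. As drawn, from left to right, this step is an azide-tetrazole ring closure.

What can you read off the drawing? C1 carries the azide chain N5, N6, N9, and N3 is the ring atom bonded to C1. The phenyl group stands on the other carbon bonded to N3. The product has a five-membered ring of four nitrogens and one carbon, fused to the six-membered ring. The new bond is N3-N9.

What should this closure cost? The forecaster reasoned that the azide would have to bend out of its linear shape into the cis arrangement that the new ring needs. The forecaster expected that bending to be the main cost, along with the loss of some delocalization in the pyridine ring. It thought the gain from the tetrazole ring would come mostly after the transition state. The phenyl group was thought to draw a little electron density from N3 and to raise the barrier slightly, but the forecaster judged that effect small. The forecaster inferred a figure for the barrier from these costs.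

And the transition state? The forecaster pictured two nitrogens with lone pairs approaching each other. It argued that the azide would have to bend substantially before bonding developed. It expected N3-N9 to lie partway between a nonbonded contact and the final single bond, and it expected a central transition state.

Now turn to the calculation. It locates a transition state with a single imaginary frequency of 282i cm-1, and the path runs in one stage. The level is ωB97M-V/def2-TZVP//B3LYP-D3(BJ)/def2-SVP in the gas phase and the energies are given in enthalpy, unless something else is named; a barrier is counted from the reactant at its lowest located minimum.

How high is the climb? The calculation gives a barrier of 18.6 kcal/mol in enthalpy above the reactant at its lowest located minimum at ωB97M-V/def2-TZVP//B3LYP-D3(BJ)/def2-SVP in the gas phase. The blind forecast of 23.0 kcal/mol for the barrier in enthalpy above the reactant at its lowest located minimum at ωB97M-V/def2-TZVP//B3LYP-D3(BJ)/def2-SVP in the gas phase lies 4.4 kcal/mol over the calculated value.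

Where does the step end in energy? The two sides are separated by a reaction energy of -2.7 kcal/mol in enthalpy between the separate, relaxed molecules of the two sides at ωB97M-V/def2-TZVP//B3LYP-D3(BJ)/def2-SVP in the gas phase.

Now look at the new bond itself. The optimised structure has an N3-N9 distance of 1.97 Å at the transition state. The forecast of 2.05 Å for N3-N9 is 0.08 Å longer than the calculated value and counts as a hit. Where does that bond finish? You arrive at an N3-N9 distance of 1.36 Å at the product end of the path.

Next, the electrons. By bond order is meant the Wiberg bond order in the IAO basis, by charge the IAO charge, at B3LYP-D3(BJ)/def2-SVP. Take the two nitrogens that meet. The reactant end of the path has a charge of -0.33 e on N3 at the reactant end of the path, and the transition state has a charge of -0.19 e on N3 at the transition state. For its partner you get a charge of -0.14 e on N9 at the reactant end of the path, and then a charge of -0.09 e on N9 at the transition state.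

How far have the bonds come? At the saddle point you find an N3-N9 bond order of 0.47, beside a C1-N5 bond order of 1.18 and an N6-N9 bond order of 2.06. N3-N9 has made 38% of its change in bond order. As for the place of the saddle point along the path, the blind forecast that the transition state would be central does not hold: the transition state is early.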